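The question is what barrier each of the two orientations in which `c1ccc([N-:1][N+:9]#[CH:3])cc1` can add to `CC(=O)N[CH:6]=[CH2:7]` has, and what distinguishes their transition states.

In the first molecule the phenyl group sits on N1, which carries the formal negative charge. The central atom N9 carries the formal positive charge, and C3 at the other terminus bears one hydrogen. In the second molecule the acetamido group sits on C6 through its nitrogen, and C7 is a methylene end of the double bond. Each path makes two new bonds and ends in a ring of five atoms.

The substituted carbon at carbon path is drawn as `c1ccc([N-:1][N+:9]#[CH:3])cc1.CC(=O)N[CH:6]=[CH2:7]>>CC(=O)N[C@@H:6]1[CH:3]=[N:9][N:1](c2ccccc2)[CH2:7]1`. Here C3-C6 forms, N1-C7 forms, and the product is `CC(=O)N[C@@H:6]1[CH:3]=[N:9][N:1](c2ccccc2)[CH2:7]1`, with the acetamido carbon C6 joined to C3. The substituted carbon at nitrogen path is drawn as `c1ccc([N-:1][N+:9]#[CH:3])cc1.CC(=O)N[CH:6]=[CH2:7]>>CC(=O)N[C@@H:6]1[N:1](c2ccccc2)[N:9]=[CH:3][CH2:7]1`. Here C3-C7 forms, N1-C6 forms, and the product is `CC(=O)N[C@H:6]1[CH2:7][CH:3]=[N:9][N:1]1c1ccccc1`, with the acetamido carbon C6 joined to the phenyl-bearing N1. On either path C6-C7 drops to a single bond and C3-N9 drops from a triple to a double bond.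

From these structures alone, the forecaster reasoned that the amide nitrogen would push density into the double bond. It reasoned that this polarization would place the largest share of the high-lying filled orbital on C7. It judged that C6 would be the less nucleophilic end. The forecaster argued that the empty orbital of the dipole would be largest on C3 and that C3 would be its electrophilic end. The forecaster thought that the phenyl group would add to the nucleophilic character of N1, which is probably mistaken, since delocalization into the phenyl ring tends to lessen it. Matching the two reactive carbons would then pair C7 with C3 and leave N1 to bond with C6. The forecaster expected that the opposite pairing would set up a charge mismatch in the transition state. The forecaster expected that the substituted carbon at nitrogen path would have the lower barrier, and it guessed a size for the gap.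

What follows is electronic energy at ωB97M-V/def2-TZVP on geometries from B3LYP-D3(BJ)/def2-SVP in the gas phase, with each barrier counted from the separated molecules, wherever nothing else is named. The blind forecast that the substituted carbon at nitrogen path would have the lower barrier holds: the barrier in electronic energy above the separated molecules at ωB97M-V/def2-TZVP//B3LYP-D3(BJ)/def2-SVP in the gas phase on the substituted carbon at nitrogen path, 3.2 kcal/mol, is lower than that on the substituted carbon at carbon path, 7.8 kcal/mol. As for the size of the separation, the blind forecast of 4.0 kcal/mol for the gap by which the substituted carbon at nitrogen path would lie below the other, both barriers taken in electronic energy above the separated molecules at ωB97M-V/def2-TZVP//B3LYP-D3(BJ)/def2-SVP in the gas phase, came out 0.6 kcal/mol too small, which counts as a hit.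

Next come the two transition states, each with the reacting atoms in a ring of five atoms. By bond order is meant the Wiberg bond order in the IAO basis, at B3LYP-D3(BJ)/def2-SVP. Take the path that joins C3 to C6: C3-C6 has covered 29% of the way to its product bond order at the transition state of the substituted carbon at carbon path, and N1-C7 has covered 23% of the way to its product bond order. The rival path joins C3 to C7, and there C3-C7 has covered 26% of the way to its product bond order at the transition state of the substituted carbon at nitrogen path, while N1-C6 has covered 14% of the way to its product bond order. The transition state is early in both paths.

For the verdict between the two orientations, the substituted carbon at nitrogen path is favoured over the substituted carbon at carbon path, of the paths computed. In numbers, the barrier in electronic energy above the separated molecules at ωB97M-V/def2-TZVP//B3LYP-D3(BJ)/def2-SVP in the gas phase of the substituted carbon at carbon path lies 4.6 kcal/mol above that of the substituted carbon at nitrogen path.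

What distinguishes the two transition states? Take the extent of bond making: the mean share of their change in bond order that the two forming bonds have made at the transition state of the substituted carbon at nitrogen path, 20%, is smaller than that at the transition state of the substituted carbon at carbon path, 26%. The balance between the two forming bonds is the next question, and here the synchronicity at the transition state of the substituted carbon at nitrogen path, 0.70, is smaller than that at the transition state of the substituted carbon at carbon path, 0.88.

Then come the two products, each taken from the same pair of reactants: the reaction energy in electronic energy between the separate, relaxed molecules of the two sides at ωB97M-V/def2-TZVP//B3LYP-D3(BJ)/def2-SVP in the gas phase on the substituted carbon at carbon path, -64.6 kcal/mol, is higher than that on the substituted carbon at nitrogen path, -69.5 kcal/mol. Beside the main barriers stands a second pair: the barrier in electronic energy above the separated molecules at B3LYP-D3(BJ)/def2-SVP in the gas phase on the substituted carbon at nitrogen path, -1.6 kcal/mol, is lower than that on the substituted carbon at carbon path, 5.0 kcal/mol.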